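Which groups sit on the reacting atoms in `C[N-:8][N+:5]#[C:6]C(F)(F)F.CCC[C:4]#[N:3]>>CCC[c:4]1[n:8](C)[n:5][c:6](C(F)(F)F)[n:3]1`? As drawn, from left to right, this step is a 1,3-dipolar cycloaddition of a nitrile imine to a nitrile.

In `C[N-:8][N+:5]#[C:6]C(F)(F)F`, a methyl group stands on N8, which carries the negative formal charge. N8 is bonded to N5, which carries the positive formal charge, and N5 is triple-bonded to C6, which bears the trifluoromethyl group. In `CCC[C:4]#[N:3]`, C4 bears a propyl chain and is triple-bonded to N3, which has no substituent.

Which bonds change between these atoms? Two bonds form: C6-N3 joins the carbon bearing the trifluoromethyl group to the nitrile nitrogen, and N8-C4 joins the methyl-bearing nitrogen to the propyl-bearing carbon. C6-N5 and N3-C4 are triple bonds on the left of the drawing and ring bonds on the right.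

What is new in the product? `CCC[c:4]1[n:8](C)[n:5][c:6](C(F)(F)F)[n:3]1` has a five-membered ring of carbon and nitrogen atoms and carries no formal charges. Its atoms C4, N8 and C6 bear the propyl, methyl and trifluoromethyl groups, while N3 and N5 bear no substituent.

On geometries from B3LYP-D3(BJ)/def2-SVP throughout: electronic energies in the gas phase, with barriers from the separated molecules. Between B3LYP-D3(BJ)/def2-SVP and ωB97M-V/def2-TZVP this step's barrier moves by +3.8 kcal/mol: from 4.7 kcal/mol to 8.5 kcal/mol. The 39 steps of its class computed alike show +3.8 kcal/mol in the median for that change, eight of ten between +2.6 kcal/mol and +4.9 kcal/mol: this step lies inside that span. The barrier at ωB97M-V/def2-TZVP of a next step computed alike is estimated by its barrier at B3LYP-D3(BJ)/def2-SVP with the class's median added, give or take 1.2 kcal/mol: eight of ten or more of the counted steps lay inside. Taken as it is, this step's barrier at B3LYP-D3(BJ)/def2-SVP misses the one at ωB97M-V/def2-TZVP by 3.8 kcal/mol; adding the median gives 8.5 kcal/mol and leaves 0.0 kcal/mol: within the allowance. The 39 steps counted include this step.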